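`CC(C)(C)O[C@H:8]1[CH:2]=[CH:9][CH2:6]1>>CC(C)(C)O/[CH:8]=[CH:2]/[CH:9]=[CH2:6]`

`C[Si](C)(C)C[C@H:8]1[CH:2]=[CH:9][CH2:6]1>>C[Si](C)(C)C/[CH:8]=[CH:2]/[CH:9]=[CH2:6]`

Read from left to right, both reactions drawn here are of one class: each is an electrocyclic ring opening of a cyclobutene.

The single change between the two structures is the group on C8: the tert-butoxy member carries a tert-butoxy group there, joined through its oxygen, and the (trimethylsilyl)methyl member carries a (trimethylsilyl)methyl group, joined through its methylene carbon. Each reactant is a four-membered carbon ring running C8, C2, C9, C6, with a double bond between C2 and C9 and with C6 as a ring methylene. In both reactions C8-C6 breaks and no bond forms. C2-C9 drops to a single bond, while C8-C2 and C9-C6 each rise to a double bond. The changed group sits on an atom that loses a bond, as C8 is one end of C8-C6. Each product is an open-chain diene, a row of four carbons from C8 to C6, with the group still on C8 and C6 as a terminal methylene.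

A barrier means, for both members, the height above the reactant at its lowest located minimum; at 1.0 kcal/mol or less a gap counts as too close to call; both levels are asked on one set of geometries, optimised at B3LYP-D3(BJ)/def2-SVP; all barriers here are electronic energies in the gas phase.

At B3LYP-D3(BJ)/def2-SVP the calculation gives 23.4 kcal/mol for the tert-butoxy member and 30.3 kcal/mol for the (trimethylsilyl)methyl member, a gap of 6.9 kcal/mol with the tert-butoxy member as the lower.

The barriers at B3LYP-D3(BJ)/def2-TZVP are 21.7 kcal/mol for the tert-butoxy member and 28.2 kcal/mol for the (trimethylsilyl)methyl member; the tert-butoxy member's is the lower by 6.5 kcal/mol.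

Set against B3LYP-D3(BJ)/def2-SVP, B3LYP-D3(BJ)/def2-TZVP moves the tert-butoxy member's barrier by -1.7 kcal/mol and the (trimethylsilyl)methyl member's by -2.1 kcal/mol: the gap (the (trimethylsilyl)methyl member's barrier less the tert-butoxy member's) goes from +6.9 kcal/mol to +6.5 kcal/mol and so moves by 0.4 kcal/mol.

Over 177 counted pairs, made of 120 reactions of this class, a gap moves by 0.1 kcal/mol in the median where a barrier moves by 2.2 kcal/mol (sizes alone), and by 0.4 kcal/mol or less in eight pairs of ten; 110 of the pairs have a gap that is called at B3LYP-D3(BJ)/def2-SVP: at B3LYP-D3(BJ)/def2-TZVP the order is kept in 98 of these, turned round in none and too close to call in 12; this pair is one of those counted.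

If a further pair of this class is in question, the gap at B3LYP-D3(BJ)/def2-SVP carries over to B3LYP-D3(BJ)/def2-TZVP as it is, within 0.4 kcal/mol in eight cases of ten; the barriers themselves move at least twice as far: 2.2 kcal/mol in the median against 0.1 kcal/mol; how true either level is lies outside these numbers.

The gap of this pair moves by 0.4 kcal/mol, which lies within the 0.4 kcal/mol of eight in ten; the order of the two holds, with the tert-butoxy member the lower at B3LYP-D3(BJ)/def2-SVP as at B3LYP-D3(BJ)/def2-TZVP.

How often such an estimate holds was counted on some computed cases of the class; for further cases it may hold less often.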